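`c1cc(ccc1)-c1c(-c2n[n:9]c3n(CC(=O)O)nc(N)c3c2)c2n(n1)cccc2.[Br:1][CH2:3]C=C`

A: Two bonds matter here, N9-C3 and C3-Br1, in this reaction: `c1cc(ccc1)-c1c(-c2n[n:9]c3n(CC(=O)O)nc(N)c3c2)c2n(n1)cccc2.[Br:1][CH2:3]C=C>>n1n(c2[n+:9](nc(cc2c1N)-c1c2n(nc1-c1ccccc1)cccc2)[CH2:3]C=C)CC(=O)O.[Br-:1]`. N9-C3 forms and C3-Br1 breaks.

B: What else does the substrate carry?

A: An amino group and a carboxylic acid side chain. N9 is a ring nitrogen bonded to a second ring nitrogen. In the product N9 bears the allyl group and a positive formal charge, and Br1 is bromide.

A: The step is a substitution of halide by the ring nitrogen of a pyridine-type ring.

B: How high does the barrier lie, then? Which kind of energy does that number belong to, and from where is it counted?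

A: For a first number, numbers mean gas-phase electronic energy, counted from the separate molecules, unless noted. Energies and coordinates are those of a neural network potential, OrbMol v2. For this step the calculation arrives at a barrier that comes to 21.6 kcal/mol above the separate molecules, in electronic energy. The barrier rests on a single initial conformer.

B: That is bare electronic energy. What happens to the same saddle point in free energy?

A: On the scale of free energy (298 K and 1 atm, Grimme's treatment of low modes), the barrier from the separated molecules stands 14.6 kcal/mol above its value in electronic energy.

B: The low modes are treated after Grimme there. What does that treatment do?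

A: It places each vibration's entropy between that of a harmonic oscillator and that of a free rotor, the softer the vibration the closer to the rotor, and it leaves zero-point energy and enthalpy harmonic.

B: And the free-energy barrier itself?

A: The saddle point stands at a barrier that comes to 36.2 kcal/mol above the separate molecules, in free energy.

B: Is there a second place to count from?

A: There is, and in the calculation it gives a barrier that comes to 31.5 kcal/mol above the two partners' complex, in electronic energy.

B: How far apart do the two counts lie?

A: Counting from the complex of both partners instead of the isolated molecules adds 9.9 kcal/mol to the electronic barrier.

B: And the free-energy figure on that second count?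

A: That one is a barrier that comes to 32.0 kcal/mol above the complex of the two partners, in free energy. The potential was fitted to ωB97M-V with def2-TZVPD.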